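What has to be known at the outset is what the drawing holds: `COC(=O)[C@@:2]12C[C@@H](c3ccsc3)[C@@H:5]([CH:1]=[CH:9]1)[O:4][C:3]2=O>>COC(=O)[C:2]1=[CH:9][CH:1]=[CH:5][C@H](c2ccsc2)C1.O=[C:3]=[O:4]`. The forecaster reasoned at first sight that the lactone bridge would leave as carbon dioxide and that the remaining six-membered ring would unfold into a cyclohexadiene.

As drawn, from left to right, this step is a retro-Diels-Alder loss of carbon dioxide from the bicyclic adduct of a 2-pyrone and an alkene.

Which atoms carry that change? Read off the labels, C2 is a quaternary carbon of the six-membered ring. It bears the ester group, and it is bonded to C9 and to C3, the carbonyl carbon of the lactone. C5 is the other bridgehead: it carries O4, the ring oxygen of the lactone, and it is bonded to C1. C1 and C9 share the one double bond of the ring. On the far side of the ring, a methylene carbon and a carbon bearing a thiophene ring link C2 to C5. Two bonds break, C2-C3 and C5-O4. In the drawn product, C2-C9 and C1-C5 rise to double bonds and C9-C1 drops to a single bond, while O4-C3 rises to a double bond in the carbon dioxide.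

What could be said of the two breaking bonds from the structures alone? The forecaster reasoned that C5-O4 would be the weaker and the more polar of the two. It expected the oxygen to depart from the allylic C5 into a stabilised carbon dioxide fragment. The forecaster concluded that C5-O4 should be the longer of the two at the transition state. C2-C3 should be somewhat shorter and yet also well stretched. The forecaster argued that C2 would turn toward a planar carbon and that the ester carbonyl should stabilise its developing pi character. That carbon should therefore let go readily. The forecaster concluded that both bonds would be well on the way to breaking and that the transition state would be central. The forecaster judged the barrier from this type of bridged lactone extrusion.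

Each of these claims needs a number, and each number needs a real saddle point. The optimised structure has a single imaginary frequency of 538i cm-1.

How far does the bond to the lactone carbonyl carbon stretch on the way there? The path goes from C2-C3 at 1.54 Å at the reactant end of the path to C2-C3 at 1.84 Å at the transition state. The forecast of 2.12 Å for C2-C3 came out 0.28 Å too long.

The same question goes to the bond between the bridgehead carbon and the ring oxygen. Here the path goes from C5-O4 at 1.45 Å at the reactant end of the path to C5-O4 at 2.13 Å at the transition state. The forecast of 2.28 Å for C5-O4 came out 0.15 Å too long, which counts as a hit.

A distance alone does not tell how much of a bond remains, and two different bonds need a common measure. In what follows, by bond order is meant the Wiberg bond order in the IAO basis, by charge the IAO charge, at B3LYP-D3(BJ)/def2-SVP. On that measure, the bond order of C5-O4 at the transition state, 0.29, is smaller than that of C2-C3, 0.54. Counted as a share of the whole change, C2-C3 has covered 40% of the way to its product bond order at the transition state, while C5-O4 has covered 68% of the way to its product bond order. On average the two breaking bonds stand at 54% of their change in bond order. The blind forecast that the transition state would be central holds: the saddle point is central.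

Is there anything between the two ends of the path, or only one passage? Along the path the bonds change in one stage, with a synchronicity of 0.74 at the transition state. As to the sequence of the two bonds, along the path C2-C3 lags behind C5-O4. The imaginary mode gives a separate view of the same motion: C2-C3 makes up 67% of the stretching of the two breaking bonds in the imaginary mode, and C5-O4 makes up 33% of the stretching of the two breaking bonds in the imaginary mode.

What of the bonds that only change their order? The saddle point has a C2-C9 bond order of 1.23 at the transition state, a C1-C5 bond order of 1.39 and an O4-C3 bond order of 1.52. The link between C9 and C1 stands at a C9-C1 bond order of 1.48.

Two energies remain to be asked for, and they need a stated convention: energies are given in enthalpy at ωB97M-V/def2-TZVP//B3LYP-D3(BJ)/def2-SVP in the gas phase, unless something else is named, and a barrier is counted from the minimum at the reactant end of the path. How do the two ends of the path compare? The calculation finds a reaction energy of -11.1 kcal/mol in enthalpy between the minima at the two ends of the path at ωB97M-V/def2-TZVP//B3LYP-D3(BJ)/def2-SVP in the gas phase. And how high is the climb between them? Between those ends stands a barrier of 33.6 kcal/mol in enthalpy above the minimum at the reactant end of the path at ωB97M-V/def2-TZVP//B3LYP-D3(BJ)/def2-SVP in the gas phase. The blind forecast of 27.0 kcal/mol for the barrier in enthalpy above the minimum at the reactant end of the path at ωB97M-V/def2-TZVP//B3LYP-D3(BJ)/def2-SVP in the gas phase came out 6.6 kcal/mol too low.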